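`CCOc1cc[n:9]cc1.C/C=C/[CH2:3][Cl:8]`

In the structures as drawn, the ring nitrogen N9 carries no substituent and has an ethoxy group para to it, while C3 is a methylene carbon that bears Cl8 and is joined to a carbon-carbon double bond with a methyl group at its other end. The reaction is written `CCOc1cc[n:9]cc1.C/C=C/[CH2:3][Cl:8]>>C/C=C/[CH2:3][n+:9]1ccc(OCC)cc1.[Cl-:8]`. N9-C3 forms and C3-Cl8 breaks in the same step, so the ring nitrogen carries a positive charge in the product and Cl8 departs as chloride. As drawn, from left to right, this step is a Menshutkin-type alkylation of an azine at nitrogen by an alkyl halide.

The forecaster reasoned that the ethoxy oxygen would raise the electron density at N9 and make this ring a somewhat better nucleophile than the parent pyridine. The forecaster reasoned that the adjacent double bond would stabilise the transition state through conjugation, so it expected C3 to react faster than a simple primary alkyl chloride. The forecaster judged chloride a poorer leaving group than bromide or iodide, and it expected that to work against the other two effects. For the overall change, the forecaster reasoned that the polar continuum would solvate both ions strongly. It thought that the loss of the carbon-chlorine bond and the cost of charge separation would partly offset that gain. It thought the ethoxy group would also stabilise the pyridinium product. It expected the reaction to run downhill.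

Energies are given in electronic energy at ωB97M-V/def2-TZVP//B3LYP-D3(BJ)/ma-def2-SVP (with p functions on hydrogen) in a conductor-like polarizable continuum model of acetonitrile, unless something else is named, and a barrier is counted from the separated molecules; the geometries were optimised in that medium too. The calculation finds a 16.1 kcal/mol barrier in electronic energy above the separated molecules at ωB97M-V/def2-TZVP//B3LYP-D3(BJ)/ma-def2-SVP (with p functions on hydrogen) in a conductor-like polarizable continuum model of acetonitrile. The blind forecast of 22.0 kcal/mol for the barrier in electronic energy above the separated molecules at ωB97M-V/def2-TZVP//B3LYP-D3(BJ)/ma-def2-SVP (with p functions on hydrogen) in a conductor-like polarizable continuum model of acetonitrile came out 5.9 kcal/mol too high.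

That figure is one of several for the same saddle point. The first stop among the kinds of energy is a 16.0 kcal/mol barrier in electronic energy with zero-point energy above the separated molecules at ωB97M-V/def2-TZVP//B3LYP-D3(BJ)/ma-def2-SVP (with p functions on hydrogen) in a conductor-like polarizable continuum model of acetonitrile. Next comes a 16.5 kcal/mol barrier in enthalpy above the separated molecules at ωB97M-V/def2-TZVP//B3LYP-D3(BJ)/ma-def2-SVP (with p functions on hydrogen) in a conductor-like polarizable continuum model of acetonitrile. The free energy opens with a 26.0 kcal/mol barrier in free energy (harmonic, 1 atm) above the separated molecules at ωB97M-V/def2-TZVP//B3LYP-D3(BJ)/ma-def2-SVP (with p functions on hydrogen) in a conductor-like polarizable continuum model of acetonitrile. The treatment of the low modes then gives a 28.1 kcal/mol barrier in free energy (low modes after Grimme, 1 atm) above the separated molecules at ωB97M-V/def2-TZVP//B3LYP-D3(BJ)/ma-def2-SVP (with p functions on hydrogen) in a conductor-like polarizable continuum model of acetonitrile. The standard state of a free energy for dissolved molecules is the reference concentration at which every species is taken to be present. On the molar scale the harmonic treatment gives a 24.1 kcal/mol barrier in free energy (harmonic, 1 M) above the separated molecules at ωB97M-V/def2-TZVP//B3LYP-D3(BJ)/ma-def2-SVP (with p functions on hydrogen) in a conductor-like polarizable continuum model of acetonitrile. The low-mode treatment at that standard state gives a 26.2 kcal/mol barrier in free energy (low modes after Grimme, 1 M) above the separated molecules at ωB97M-V/def2-TZVP//B3LYP-D3(BJ)/ma-def2-SVP (with p functions on hydrogen) in a conductor-like polarizable continuum model of acetonitrile.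

The level of theory is the next thing to vary. With the saddle point and the minima on both sides kept as optimised at B3LYP-D3(BJ)/ma-def2-SVP (with p functions on hydrogen), the barrier in electronic energy above the separated molecules in a conductor-like polarizable continuum model of acetonitrile comes to 6.9 kcal/mol at B3LYP-D3(BJ)/ma-def2-SVP (with p functions on hydrogen), 17.3 kcal/mol at M06-2X/def2-TZVP, 15.6 kcal/mol at ωB97X-D/def2-TZVP and 16.1 kcal/mol at ωB97M-V/def2-TZVP.

The medium is varied last. Going from the gas phase to a conductor-like polarizable continuum model of dichloromethane at B3LYP-D3(BJ)/ma-def2-SVP (with p functions on hydrogen), both on the geometries optimised in a conductor-like polarizable continuum model of acetonitrile, in electronic energy, lowers the barrier, counted from the separated molecules, by 6.6 kcal/mol. Likewise, going from the gas phase to a conductor-like polarizable continuum model of acetonitrile at B3LYP-D3(BJ)/ma-def2-SVP (with p functions on hydrogen), both on the geometries optimised in a conductor-like polarizable continuum model of acetonitrile, in electronic energy, lowers the barrier, counted from the separated molecules, by 7.5 kcal/mol. In the same comparison, going from the gas phase to a conductor-like polarizable continuum model of water at B3LYP-D3(BJ)/ma-def2-SVP (with p functions on hydrogen), both on the geometries optimised in a conductor-like polarizable continuum model of acetonitrile, in electronic energy, lowers the barrier, counted from the separated molecules, by 7.7 kcal/mol.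

What remains is where the step leads. The path closes with a reaction energy in electronic energy between the minima at the two ends of the path at ωB97M-V/def2-TZVP//B3LYP-D3(BJ)/ma-def2-SVP (with p functions on hydrogen) in a conductor-like polarizable continuum model of acetonitrile that comes to -19.3 kcal/mol. The calculation also reports a reaction energy in electronic energy between the minima at the two ends of the path at B3LYP-D3(BJ)/ma-def2-SVP (with p functions on hydrogen) in a conductor-like polarizable continuum model of acetonitrile that comes to -26.7 kcal/mol. The two sides show a reaction energy in electronic energy between the separate, relaxed molecules of the two sides at ωB97M-V/def2-TZVP//B3LYP-D3(BJ)/ma-def2-SVP (with p functions on hydrogen) in a conductor-like polarizable continuum model of acetonitrile that comes to -13.8 kcal/mol. The blind forecast of -7.0 kcal/mol for the reaction energy in electronic energy between the separate, relaxed molecules of the two sides at ωB97M-V/def2-TZVP//B3LYP-D3(BJ)/ma-def2-SVP (with p functions on hydrogen) in a conductor-like polarizable continuum model of acetonitrile came out 6.8 kcal/mol too high.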